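Which bonds have to be made and broken here? Look at the step as drawn, `C1COC([C:5](/[CH:9]=[CH:10]\[CH:4]=[CH:1]/[CH:8]=[CH2:6])=[CH2:11])O1>>C1COC(/[C:5]2=[CH:9]/[CH:10]=[CH:4]\[CH:1]=[CH:8]/[CH2:6][CH2:11]2)O1`, and read it by its labels. One new bond forms, C6-C11, between the two methylene ends of the chain, so a ring of eight carbons closes. Along the chain, C6-C8, C1-C4, C10-C9 and C5-C11 each drop to a single bond, while C8-C1, C4-C10 and C9-C5 each rise to a double bond. C5 also carries a five-membered ring with two oxygens, and you can see that the drawing leaves the bonds of that ring alone.

The step drawn here, read from left to right, is an 8 pi electrocyclic ring closure of an octatetraene. The barrier is counted from the lowest conformer of the tetraene; the reactant end of the computed path is a coiled form of the chain that lies above that conformer, so a height counted from that end is smaller and is not the barrier of the reaction.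

Where do the structures for the numbers come from? The saddle point and the minima on both sides were optimised at B3LYP-D3(BJ)/def2-SVP, and every other level in this case is a single point on those geometries. That leaves you two questions. How high is the barrier at each level? And what is the reaction energy at each? The setting, unless another is named: electronic energy, B3LYP-D3(BJ)/def2-SVP, the gas phase, with a barrier measured from the reactant at its lowest located minimum.

Start with the level of the geometry itself, where the calculation arrives at a barrier of 9.6 kcal/mol at B3LYP-D3(BJ)/def2-SVP in the gas phase, in electronic energy, above the reactant at its lowest located minimum. A single point with a different basis set gives a barrier of 9.3 kcal/mol at B3LYP-D3(BJ)/6-31G(d)//B3LYP-D3(BJ)/def2-SVP in the gas phase, in electronic energy, above the reactant at its lowest located minimum. Now change both functional and basis set, and you have a barrier of 11.9 kcal/mol at M06-2X/6-311+G(d,p)//B3LYP-D3(BJ)/def2-SVP in the gas phase, in electronic energy, above the reactant at its lowest located minimum. Take a third functional, and the climb comes out as a barrier of 11.0 kcal/mol at ωB97X-D/def2-SVP//B3LYP-D3(BJ)/def2-SVP in the gas phase, in electronic energy, above the reactant at its lowest located minimum. Its partner with another basis set stands at a barrier of 12.3 kcal/mol at ωB97X-D/def2-TZVP//B3LYP-D3(BJ)/def2-SVP in the gas phase, in electronic energy, above the reactant at its lowest located minimum.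

And the other end of the path? Take the levels in the same order. Ring closure comes with a -16.3 kcal/mol reaction energy at B3LYP-D3(BJ)/def2-SVP in the gas phase, in electronic energy, between the reactant and the product, each at its lowest located minimum. The next single point carries a -16.0 kcal/mol reaction energy at B3LYP-D3(BJ)/6-31G(d)//B3LYP-D3(BJ)/def2-SVP in the gas phase, in electronic energy, between the reactant and the product, each at its lowest located minimum. After it you meet a -17.9 kcal/mol reaction energy at M06-2X/6-311+G(d,p)//B3LYP-D3(BJ)/def2-SVP in the gas phase, in electronic energy, between the reactant and the product, each at its lowest located minimum. The third functional brings a -22.6 kcal/mol reaction energy at ωB97X-D/def2-SVP//B3LYP-D3(BJ)/def2-SVP in the gas phase, in electronic energy, between the reactant and the product, each at its lowest located minimum. Its partner closes the series with a -18.8 kcal/mol reaction energy at ωB97X-D/def2-TZVP//B3LYP-D3(BJ)/def2-SVP in the gas phase, in electronic energy, between the reactant and the product, each at its lowest located minimum.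

How far does each barrier stand from the one at the geometry's own level? Begin with the level whose name differs in its basis set alone: going from B3LYP-D3(BJ)/def2-SVP to B3LYP-D3(BJ)/6-31G(d)//B3LYP-D3(BJ)/def2-SVP, in electronic energy in the gas phase, moves the barrier, counted from the reactant at its lowest located minimum, by 0.3 kcal/mol: the two values count as about the same. Turn next to the level with a new functional and a new basis set: going from B3LYP-D3(BJ)/def2-SVP to M06-2X/6-311+G(d,p)//B3LYP-D3(BJ)/def2-SVP, in electronic energy in the gas phase, raises the barrier, counted from the reactant at its lowest located minimum, by 2.3 kcal/mol. Two levels remain, and they share one functional. With the basis set of the geometry, going from B3LYP-D3(BJ)/def2-SVP to ωB97X-D/def2-SVP//B3LYP-D3(BJ)/def2-SVP, in electronic energy in the gas phase, raises the barrier, counted from the reactant at its lowest located minimum, by 1.4 kcal/mol. With the other basis set, going from B3LYP-D3(BJ)/def2-SVP to ωB97X-D/def2-TZVP//B3LYP-D3(BJ)/def2-SVP, in electronic energy in the gas phase, raises the barrier, counted from the reactant at its lowest located minimum, by 2.7 kcal/mol.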